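`CO[B:2](OC)[CH2:3][C:8]#[C:1]C(F)F.FC(F)(F)[CH:5]=[O:9]`

Start with what is attached to the reacting atoms. B2 carries two methoxy groups and the methylene carbon C3. C3 is joined to C8 of the triple bond, and the other alkyne carbon, C1, bears a difluoromethyl group. In the aldehyde, the carbonyl carbon C5 bears a trifluoromethyl group and a hydrogen, and O9 is its oxygen. The step as drawn is `CO[B:2](OC)[CH2:3][C:8]#[C:1]C(F)F.FC(F)(F)[CH:5]=[O:9]>>CO[B:2](OC)[O:9][C@H:5](C(F)(F)F)[C:1](C(F)F)=[C:8]=[CH2:3]`. As drawn, from left to right, this step is a propargylboration of an aldehyde, in which the far end of the triple bond takes the carbonyl carbon over a ring of six.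

From the drawing alone, C1-C5 forms, B2-O9 forms and C3-B2 breaks. C8-C3 rises to a double bond, C1-C8 drops to a double bond, and O9-C5 drops to a single bond. How high is the climb to the saddle point? Does that height hold when other kinds of energy replace the electronic energy? And how far down does the product lie?

To put numbers on this, unless something else is named, an energy here is an electronic energy at ωB97M-V/def2-TZVP on geometries from B3LYP-D3(BJ)/def2-SVP in the gas phase and a barrier is counted from the separated molecules. The calculation gives a 7.7 kcal/mol barrier at ωB97M-V/def2-TZVP//B3LYP-D3(BJ)/def2-SVP in the gas phase, in electronic energy, above the separated molecules.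

Zero-point energy is the vibrational energy that a molecule keeps even at absolute zero. With that term in place, the saddle point stands at an 8.5 kcal/mol barrier at ωB97M-V/def2-TZVP//B3LYP-D3(BJ)/def2-SVP in the gas phase, in electronic energy with zero-point energy, above the separated molecules. Enthalpy comes next, with a 7.7 kcal/mol barrier at ωB97M-V/def2-TZVP//B3LYP-D3(BJ)/def2-SVP in the gas phase, in enthalpy, above the separated molecules.

Free energy is the kind I plan around, and the harmonic treatment brings a 23.0 kcal/mol barrier at ωB97M-V/def2-TZVP//B3LYP-D3(BJ)/def2-SVP in the gas phase, in free energy (harmonic, 1 atm), above the separated molecules. The treatment of the low modes is the next choice, and here the step has a 23.3 kcal/mol barrier at ωB97M-V/def2-TZVP//B3LYP-D3(BJ)/def2-SVP in the gas phase, in free energy (low modes after Grimme, 1 atm), above the separated molecules.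

The standard state is the remaining choice. With harmonic modes, that other state gives a 21.1 kcal/mol barrier at ωB97M-V/def2-TZVP//B3LYP-D3(BJ)/def2-SVP in the gas phase, in free energy (harmonic, 1 M), above the separated molecules. With the Grimme treatment, the same state gives a 21.4 kcal/mol barrier at ωB97M-V/def2-TZVP//B3LYP-D3(BJ)/def2-SVP in the gas phase, in free energy (low modes after Grimme, 1 M), above the separated molecules.

Now for where the step leads. The step shows a reaction energy of -47.0 kcal/mol at B3LYP-D3(BJ)/def2-SVP in the gas phase, in electronic energy, between the minima at the two ends of the path. It also shows a reaction energy of -45.8 kcal/mol at ωB97M-V/def2-TZVP//B3LYP-D3(BJ)/def2-SVP in the gas phase, in electronic energy, between the minima at the two ends of the path.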